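The bonds that have to be made and broken stand in the labelled reaction: `CC(C)=[C:1]1[O:7][C:8](=O)[C@H:6]1c1ccoc1>>CC(C)=[C:1]=[O:7].O=[C:8]=[CH:6]c1ccoc1`. As drawn, from left to right, this step is a [2+2] cycloreversion of a 4-alkylidene beta-lactone to two ketenes. C6-C1 breaks, and C8-O7 breaks in the same step. These two bonds lie on opposite sides of the four-membered ring of the reactant, whose ring atoms are C1, O7, C8 and C6. The reactant is a lactone: O7 is the ring oxygen of the ester group and C8 is its carbonyl carbon, which carries the exocyclic carbonyl oxygen. C1 carries an exocyclic double bond to a carbon bearing two methyl groups. C6 carries one hydrogen and a furan ring bound through a beta carbon, and it is the stereocentre of the drawing. The product side holds two separate molecules, both ketenes. C1 and O7 belong to dimethylketene, in which O7-C1 rises to a double bond and C1 is the central ketene carbon. C6 and C8 belong to the furyl ketene, in which C6-C8 rises to a double bond and C8 is the central ketene carbon. The carbonyl oxygen on C8 is the oxygen of this furyl ketene. C6 is its terminal carbon, with the hydrogen and the furan ring as its substituents, and the stereocentre of the reactant is gone. Everything here is at B3LYP-D3(BJ)/def2-SVP in the gas phase, the geometries and harmonic frequencies too; each reaction energy is the difference between the separate, relaxed molecules of the two sides: what the product side has, less what the reactant side has; in this class one molecule becomes two; free energies are for ideal gases at 298.15 K, each species at 1 atm. This step's reaction energy: 31.4 kcal/mol in electronic energy, 14.8 kcal/mol in free energy; the correction is -16.6 kcal/mol. The entropy term alone comes to -13.7 kcal/mol: two molecules move and turn freely where one did, and what was vibration is now free motion; the remaining -2.9 kcal/mol of the correction comes from zero-point energy and thermal enthalpy. For the 8,144 computed steps of whatever class in which one molecule becomes two, the largest with 24 non-hydrogen atoms, around a median of -15.1 kcal/mol, four in five of the corrections lie from -17.1 kcal/mol to -13.3 kcal/mol; for a step whose class is not counted, that gives: electronic reaction energy less 15.1 kcal/mol, margin 2.0 kcal/mol. That margin comes from the steps counted, most of which lose a small molecule, and does not hold for every class: many steps that split a molecule take off about 18 kcal/mol. The 54 steps counted for this class have their median correction at -17.2 kcal/mol, and four in five of the corrections lie between -17.7 kcal/mol and -16.9 kcal/mol; the step told here stands over that range. With the class known, take 17.2 kcal/mol off a further step's electronic reaction energy to get the one in free energy, with a margin of 0.5 kcal/mol, as far as that range reaches from the median; such a margin covers the correction alone and says nothing of how accurate either reaction energy is. Here the rule by the count of molecules yields 16.3 kcal/mol and the calculation 14.8 kcal/mol: a gap of 1.5 kcal/mol, inside that rule's margin of 2.0 kcal/mol. Worked with the class's median, 31.4 kcal/mol less 17.2 kcal/mol comes to 14.2 kcal/mol, 0.6 kcal/mol from the computed 14.8 kcal/mol, outside the class's margin of 0.5 kcal/mol; here the class's rule comes nearer.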